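`CO[C:9](=O)[C@:8]1(C)[CH:1]=[CH:5][C:6](c2ccoc2)=[CH:3]1>>CO[C:9](=O)[C@@H:3]1[C:8](C)=[CH:1][CH:5]=[C:6]1c1ccoc1`

`CO[C:9](=O)[C@@:8]1(C)[CH:1]=[CH:5][C:6](c2cc(F)cc(F)c2)=[CH:3]1>>CO[C:9](=O)[C@H:3]1[C:8](C)=[CH:1][CH:5]=[C:6]1c1cc(F)cc(F)c1`

Read from left to right, both reactions drawn here are of one class: each is a [1,5]-sigmatropic shift of an acyl group around a cyclopentadiene ring.

The ring, its methyl group and its ester group are the same in both reactions. Each starting material is a substituted cyclopentadiene, a five-membered carbon ring with two double bonds. C8 is the saturated ring carbon: it carries the methyl group and the ester group, the latter attached through its carbonyl carbon C9. From C8 the ring runs to C1 and C5, joined by a double bond, then to C6 and C3, joined by the second double bond, and C3 is bonded back to C8.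

In the shift, the C9-C3 bond forms and the C9-C8 bond breaks. Inside the ring, C8-C1 rises to a double bond and C6-C5 rises to a double bond. C3-C6 drops to a single bond and C5-C1 drops to a single bond.

The one group that differs sits on C6. The 3-furyl member has there a five-membered ring of four carbons and one oxygen; the 3,5-difluorophenyl member has a benzene ring bearing two fluorine atoms. C6 is neither of the two atoms that change partners: it is the direct neighbour of C3, which gains the bond to C9.

In each product C3 is the saturated ring carbon, carrying its hydrogen and the ester group, the methyl group stays on C8, and each member's own group stays on C6.

A gap is called only where it is larger than 1.0 kcal/mol; the numbers compared are electronic energies at B3LYP-D3(BJ)/def2-SVP; the energies in both media rest on the geometries optimised in the gas phase; either member's barrier starts from the reactant at its lowest located minimum.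

The barriers in the gas phase are 28.0 kcal/mol for the 3-furyl member and 26.5 kcal/mol for the 3,5-difluorophenyl member; between the two lies a gap of 1.5 kcal/mol, the 3,5-difluorophenyl member being the lower.

In a conductor-like polarizable continuum model of toluene the calculation gives 27.7 kcal/mol for the 3-furyl member and 26.1 kcal/mol for the 3,5-difluorophenyl member: the 3,5-difluorophenyl member has the lower barrier, by 1.6 kcal/mol.

With the change of medium the 3-furyl member's barrier moves by -0.3 kcal/mol and the 3,5-difluorophenyl member's by -0.4 kcal/mol; the gap between the two, counted as the 3,5-difluorophenyl member's barrier less the 3-furyl member's, changes from -1.5 kcal/mol to -1.6 kcal/mol, by 0.1 kcal/mol.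

With 119 pairs of 98 reactions of this class counted, a barrier's move has a median size of 0.2 kcal/mol, a gap's move one of 0.1 kcal/mol, and eight of ten gaps move by no more than 0.3 kcal/mol; 33 of the pairs have a gap that is called in the gas phase: in the conductor-like model of toluene the order is kept in 29 of these, turned round in none and too close to call in 4; this pair is among those counted.

With a further pair of the class in view, the gap in the conductor-like model of toluene is estimated as the gap in the gas phase, plus or minus 0.3 kcal/mol in eight cases of ten; against a gap's 0.1 kcal/mol, a barrier's own median move is 0.2 kcal/mol: twice as much or more; these numbers leave aside how near the continuum model comes to the truth.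

This pair's gap moves by 0.1 kcal/mol, within the allowance of 0.3 kcal/mol; the pair's order holds: the 3,5-difluorophenyl member has the lower barrier in the gas phase and in the conductor-like model of toluene.

How often such an estimate holds was counted on some computed cases of the class; for further cases it may hold less often.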